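`C[C:5]#[CH:3].C[S:6][OH:2]`

Student: Which bonds change when these two molecules react, and what does the path between them look like?

Tutor: Let us begin with the bookkeeping. Two bonds have to be made, C5-H2 and C3-S6, and one has to be broken, O2-H2. The reaction as drawn, with its labels, is `C[C:5]#[CH:3].C[S:6][OH:2]>>C/[CH:5]=[CH:3]/[S@:6](C)=[O:2]`. The step drawn here, read from left to right, is a syn addition of a sulfenic acid to an alkyne over five centres, giving the vinyl sulfoxide.

Read the two sides slowly. On the left, one partner is an alkyne: C3 is its end carbon and carries its own hydrogen, C5 is the inner carbon and carries the methyl group, and a triple bond joins the two. In the other partner, S6 carries a methyl group and O2, and O2 carries H2. On the right, H2 has moved from O2 to C5, S6 is attached to C3, and O2 remains on S6, now drawn with a double bond to it. C5 and C3 are drawn with a double bond between them. Notice which carbon gets what: the hydrogen goes to the carbon with the methyl group, and the sulfur goes to the end carbon. One molecule comes out of two, with no atom lost.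

We need two conventions for the numbers. Barriers are counted from the complex of the two partners; unless something else is named they are given in electronic energy, in the gas phase, at B3LYP-D3(BJ)/def2-SVP. Also, by bond order is meant the Wiberg bond order in the IAO basis, by charge the IAO charge.

Now keep your eye on H2, C5, C3 and S6. In the calculation, once 2% of the stretch of the path in which the bonds change lies behind, the electronic energy at B3LYP-D3(BJ)/def2-SVP in the gas phase has come to 7.9 kcal/mol above the complex of the two partners; C5-H2 measures 1.97 Å (bond order 0.06), C3-S6 measures 2.76 Å (0.08), O2-H2 measures 0.99 Å (0.80).

Where on the way does the transition state lie? The transition state comes at 45% of the stretch of the path in which the bonds change. How high does it stand? The climb comes out as a 19.4 kcal/mol barrier in electronic energy above the complex of the two partners at B3LYP-D3(BJ)/def2-SVP in the gas phase. Beside it stands a 22.6 kcal/mol barrier in electronic energy above the complex of the two partners at ωB97M-V/def2-TZVP//B3LYP-D3(BJ)/def2-SVP in the gas phase.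

Is that transition state early, central or late? At the transition state the three forming and breaking bonds stand, on average, at 40% of their change in bond order; under 40% counts as early and over 60% as late, so it is central; the per cent of the stretch measures something else, the place on the way.

Now take the two bonds that meet at H2: O2-H2 is the one that breaks and C5-H2 is one that forms. Do they change together or one after the other? Along the path O2-H2 and C5-H2 change together. How far along is each at the transition state? At the transition state, O2-H2 and C5-H2 are about equally far along. Where does each reach the midpoint of its change? O2-H2 has made half of its change by 47% of the stretch of the path in which the bonds change, and C5-H2 has made half of its change by 48% of that stretch. And what of C3-S6, the other new bond? C3-S6 has made half of its change by 46% of that stretch. The path has a single stage.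

Look once more at C5-H2, C3-S6 and O2-H2. Next, once 96% of the stretch of the path in which the bonds change lies behind, the electronic energy at B3LYP-D3(BJ)/def2-SVP in the gas phase has come to 8.9 kcal/mol below the complex of the two partners; C5-H2 measures 1.10 Å (bond order 0.86), C3-S6 measures 1.90 Å (0.82), O2-H2 measures 1.86 Å (0.06). The point at 96% of that stretch is not the path's end: its energy stands 7.7 kcal/mol above the minimum at the product end of the path. The calculation gives a reaction energy of -16.6 kcal/mol in electronic energy between the minima at the two ends of the path at B3LYP-D3(BJ)/def2-SVP in the gas phase. A basis as small as def2-SVP describes oxidised sulfur poorly. On the same geometries the more reliable ωB97M-V/def2-TZVP gives this step a reaction energy of -24.1 kcal/mol.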